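`COC(=O)c1ccc([CH2:7][CH2:8][O:1][CH:3]=[O:6])cc1>>COC(=O)c1ccc([CH:7]=[CH2:8])cc1.[O:1]=[CH:3][OH:6]`

`NC(=O)[CH2:7][CH2:8][O:1][CH:3]=[O:6]>>NC(=O)[CH:7]=[CH2:8].[O:1]=[CH:3][OH:6]`

The two reactions shown share their class: either one, taken from left to right as drawn, is an ester pyrolysis (syn elimination of an acid from a carboxylic or carbonic ester).

Both reactions start from one molecule, a formate ester, and its working end is the same in each: C8 carries O1 of the formate, and its neighbour C7 carries the hydrogen H7. The formate carbon C3 is singly bonded to O1 and doubly bonded to O6. Both reactions end as two molecules, an alkene and formic acid.

Now compare the two sides of the scheme, which read alike for both members. The right-hand side has one new bond, H7-O6. C7-C8 rises to a double bond, giving the alkene. O1-C3 also rises to a double bond, and C3-O6 drops to a single bond, leaving O6 as the hydroxyl oxygen of the acid. H7-C7 breaks and C8-O1 breaks.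

The one thing changed is the group on C7. In the 4-(methoxycarbonyl)phenyl member, one carbon of a benzene ring is bonded to C7, and a methyl ester group sits on the ring carbon opposite, further off from the reacting atoms. In the carbamoyl member, the carbonyl carbon of the carbamoyl group is bonded to C7. On the left-hand side, either group sits on C7 beside H7. On the right-hand side, it sits on the C7 end of the alkene, with C8 as the bare methylene end.

For both members the reaction energy is taken between the separate, relaxed molecules of the two sides, right-hand side less left-hand side; structures are not part of the comparison: reactants and products are the gas-phase ones in both media; the level B3LYP-D3(BJ)/def2-SVP and electronic energy are common to the four reaction energies; a difference of 1.0 kcal/mol or less is too close to call; above that, the lower reaction energy is the more negative or less positive one.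

In the gas phase the reaction energy of the 4-(methoxycarbonyl)phenyl member is 17.5 kcal/mol and that of the carbamoyl member 19.9 kcal/mol; the difference comes to 2.4 kcal/mol, and the lower value belongs to the 4-(methoxycarbonyl)phenyl member.

The 4-(methoxycarbonyl)phenyl member has a reaction energy of 14.9 kcal/mol in a conductor-like polarizable continuum model of acetonitrile, the carbamoyl member one of 15.7 kcal/mol; neither is named as the lower, since 0.8 kcal/mol is too close to call.

Run the carbamoyl member's reaction forwards and the 4-(methoxycarbonyl)phenyl member's backwards, on paper: the energy of that exchange is the carbamoyl member's reaction energy less the 4-(methoxycarbonyl)phenyl member's.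

On going from the gas phase to the conductor-like model of acetonitrile the reaction energy of the 4-(methoxycarbonyl)phenyl member shifts by -2.6 kcal/mol, the one of the carbamoyl member by -4.2 kcal/mol; the difference was +2.4 kcal/mol and becomes +0.8 kcal/mol: a change of 1.6 kcal/mol.

For 156 pairs from 168 reactions of the class, a pair's difference changes by a median of 0.3 kcal/mol, against 2.9 kcal/mol for a reaction energy alone, both as sizes; in eight pairs out of ten the change is 0.6 kcal/mol or less; 87 pairs can be ranked in the gas phase, and in the conductor-like model of acetonitrile the ranking is unchanged in 75, reversed in none and lost, as too close, in 12; this pair was itself counted.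

Looking ahead to the next pair of this class, the difference in the gas phase is kept as the estimate in the conductor-like model of acetonitrile, with 0.6 kcal/mol either way covering eight cases out of ten; the ranking is kept in 75 of 87 ranked pairs; for a single reaction energy the median shift is 2.9 kcal/mol, two times the difference's 0.3 kcal/mol or more; the accuracy of the continuum model is not what these counts test.

In this pair the difference changes by 1.6 kcal/mol, outside the rule's 0.6 kcal/mol; and a ranking is possible in the gas phase (the 4-(methoxycarbonyl)phenyl member lower) but not in the conductor-like model of acetonitrile.

How often such an estimate holds was counted on some computed cases of the class; for further cases it may hold less often.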